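A: The step as drawn is `[CH:5]([c:4]1nc[nH]c1)Cc1ccnc(c1)N.COC(=O)[CH:8]=[CH2:9]>>n1c[nH]c[c:4]1[C@@H:5](Cc1ccnc(c1)N)[CH2:9][CH:8]C(OC)=O`. The forecaster thought of a carbon radical at C5 that should attack the terminal carbon C9.

B: The step is an attack of a carbon radical on an alkene that bears an acceptor group. C8 bears the ester group, and C9 is the terminal methylene of the alkene. In the product, C5 is bonded to C9 and the radical centre is on C8. What did the forecaster make of the radical?

A: The forecaster reasoned that conjugation into the ring through C4 should stabilize it. That radical should then be only moderately reactive. The forecaster judged that the electron-rich ring should also lend it some nucleophilic character. Polar assistance with the electron-poor alkene should lower the barrier somewhat.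

B: What would count against that?

A: The forecaster argued that addition would sacrifice the delocalization of the starting radical. It expected only modest stabilization of the new radical by the ester in return. It assumed that some binding between the partners would be lost at the saddle point. The forecaster concluded that the barrier should sit somewhat above that of a simple alkyl radical.

B: What would the forming bond look like?

A: The forecaster reasoned that a stabilized radical should shift the transition state a little later than for reactive alkyl radicals. It expected bond formation at C5-C9 to be clearly early there.

B: Now to the numbers. Where do they come from?

A: OrbMol v2 (a neural network potential) produced the structures and energies. Values are gas-phase electronic energy, counted from the two partners' complex.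

B: How high is the step?

A: The addition has a barrier that comes to 10.8 kcal/mol. The blind guess of 12.0 kcal/mol for the barrier ended up 1.2 kcal/mol too high. Just one starting conformer and arrangement of the partners was followed.

B: And the energy balance?

A: The step comes with a reaction energy that comes to -12.5 kcal/mol between the path's two minima.

B: What do the alkene bond and the bond from C5 to the ring look like?

A: For the alkene, the structures give C9-C8 of length 1.33 Å at the path's start, C9-C8 measuring 1.36 Å in the transition state and C9-C8 measuring 1.48 Å at the path's end. For the ring side, they give C5-C4 of length 1.40 Å at the start of the path, C5-C4 measuring 1.43 Å in the transition state and C5-C4 measuring 1.49 Å at the end of the path.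

B: And the bond that forms?

A: The computation returns a C5-C9 length of 1.56 Å at the product end and C5-C9 measuring 2.20 Å at the saddle. The forecast of 2.25 Å for C5-C9 proved 0.05 Å too long. The potential imitates ωB97M-V/def2-TZVPD.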